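In `[CH2:5]=[CH:9][CH2:4][O:7][c:10]1[cH:3][cH:2][cH:1]cc1C(=O)OC` an allyl group hangs on the ether oxygen O7 through the methylene carbon C4, and O7 sits on the ring carbon C10. On one side of C10 the ring carbon carries a methyl ester group; on the other side stands C3, which carries only a hydrogen. The allyl chain runs from C4 through C9 to the terminal methylene C5. With labels the step reads `COC(=O)c1c[cH:1][cH:2][cH:3][c:10]1[O:7][CH2:4][CH:9]=[CH2:5]>>COC(=O)C1=C[CH:1]=[CH:2][C@H:3]([CH2:5][CH:9]=[CH2:4])[C:10]1=[O:7]`.

Read from the drawn structures, the changes are these. C3-C5 forms, so the allyl group ends up attached to the ring through its former terminal carbon. O7-C4 breaks. C10-O7 rises to a double bond, giving the ketone of `[CH2:4]=[CH:9][CH2:5][C@H:3]1[CH:2]=[CH:1]C=C(C(=O)OC)[C:10]1=[O:7]`, and C4-C9 rises to a double bond, while C9-C5 drops to a single bond. The atoms C3, C10, O7, C4, C9 and C5 make up a six-membered ring at the saddle point, which the optimisation finds in a boat shape; the ring bonds C3-C2 and C2-C1 lie outside that ring. In the product C3 is a saturated carbon, and the six-membered carbocycle is drawn as a cyclohexadienone.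

The geometries of the saddle point and of the minima on both sides come from B3LYP-D3(BJ)/def2-SVP; the other two levels are single points on those structures. How high is the barrier of this step, and how does that number differ between the three levels?

On conventions, barriers are counted from the reactant at its lowest located minimum; unless something else is named they are given in electronic energy, in the gas phase, at B3LYP-D3(BJ)/def2-SVP.

The shifts come before the absolute values. For the M06-2X level, going from B3LYP-D3(BJ)/def2-SVP to M06-2X/def2-TZVP//B3LYP-D3(BJ)/def2-SVP, in electronic energy in the gas phase, raises the barrier, counted from the reactant at its lowest located minimum, by 8.3 kcal/mol. For the remaining level, going from B3LYP-D3(BJ)/def2-SVP to ωB97X-D/def2-TZVP//B3LYP-D3(BJ)/def2-SVP, in electronic energy in the gas phase, raises the barrier, counted from the reactant at its lowest located minimum, by 6.3 kcal/mol.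

The barriers themselves can then be set side by side in the same order: keeping the structures of the saddle point and of the minima on both sides as B3LYP-D3(BJ)/def2-SVP gave them, the barrier in electronic energy above the reactant at its lowest located minimum in the gas phase is 37.6 kcal/mol at B3LYP-D3(BJ)/def2-SVP, 45.9 kcal/mol at M06-2X/def2-TZVP and 43.9 kcal/mol at ωB97X-D/def2-TZVP.

What of the energy difference between ether and dienone? At the geometry's own level the calculation yields a reaction energy in electronic energy between the separate, relaxed molecules of the two sides at B3LYP-D3(BJ)/def2-SVP in the gas phase that comes to 11.9 kcal/mol. The first single-point level has a reaction energy in electronic energy between the separate, relaxed molecules of the two sides at M06-2X/def2-TZVP//B3LYP-D3(BJ)/def2-SVP in the gas phase that comes to 13.0 kcal/mol. The last level returns a reaction energy in electronic energy between the separate, relaxed molecules of the two sides at ωB97X-D/def2-TZVP//B3LYP-D3(BJ)/def2-SVP in the gas phase that comes to 9.1 kcal/mol.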